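The forecaster could see the two drawn molecules, the product and the bonds that change; it could see no length, no energy and no bond order. The whole reaction is `[CH:3]#[N+:6][O-:5].COC(=O)[C:1]#[C:4]c1ccccc1>>COC(=O)[c:1]1[cH:3][n:6][o:5][c:4]1-c1ccccc1`. Partner A is `[CH:3]#[N+:6][O-:5]`, which bears C3, O5 and N6, and partner B is `COC(=O)[C:1]#[C:4]c1ccccc1`, which bears C1 and C4. As drawn, partner A is a short chain with C3 at one end, N6 in the middle and O5 at the other end. Partner B is an alkyne with the methyl ester group on C1 and the phenyl ring on C4. In the product C3-C1 is a new bond and O5-C4 is a new bond, so a five-membered ring of three carbons, one nitrogen and one oxygen closes.

The forecaster reasoned that the trade of two pi bonds for two sigma bonds should release much energy. It reasoned that a saddle point of such a reaction should come early, with both new bonds still long. On the two lengths, the forecaster argued that the ester group should make the alkyne receptive to the carbon end of the chain, so that the carbon-carbon contact should be the tighter of the two; the premise is probably mistaken, since the ester mainly makes the far carbon, C4, receptive to the oxygen end. The forecaster mistakenly thought the oxygen end to be the weaker nucleophile (in a nitrile oxide such as partner A, oxygen is the more nucleophilic end), and it thought that the phenyl ring on C4 should hold the oxygen-carbon contact back. For the barrier, the forecaster assumed that the electronic part would be small for a small chain meeting an ester-bearing alkyne. It reasoned that bringing two molecules into one ordered arrangement should add a further penalty in free energy, and that the phenyl ring would offer no help.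

Now to the optimised saddle point, where the reacting atoms form a ring of five atoms. The carbon-carbon contact comes out as a C3-C1 distance of 2.18 Å at the transition state. For this distance, the forecast of 2.20 Å for C3-C1 was 0.02 Å too long, which counts as a hit. On the oxygen side the structure has an O5-C4 distance of 2.54 Å. The forecast of 2.50 Å for O5-C4 was 0.04 Å too short, which counts as a hit. For scale, the finished ring shows a C3-C1 distance of 1.43 Å at the product end of the path and an O5-C4 distance of 1.35 Å.

How far have the bonds come by then? A word on the measure: by bond order is meant the Wiberg bond order in the IAO basis, by charge the IAO charge, at B3LYP-D3(BJ)/def2-SVP. By that measure, C3-C1 stands at 21% of its change in bond order at the transition state, and O5-C4 stands at 14% of its change in bond order. On average the two forming bonds stand at 17% of their change in bond order. As to where the saddle point sits on the path, the blind forecast that the transition state would be early holds: the transition state is early.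

What does it cost to get there? The convention comes before any energy: what follows is free energy (harmonic, 1 M) at ωB97M-V/def2-TZVP on geometries from B3LYP-D3(BJ)/def2-SVP in the gas phase wherever nothing else is named, with each barrier counted from the separated molecules. A split of the electronic energy tells where the cost arises: the 13.2 kcal/mol of electronic energy to distort partner A, the 9.9 kcal/mol of electronic energy to distort partner B and the electronic interaction energy of -15.1 kcal/mol between them add up to the barrier of 8.0 kcal/mol in electronic energy above the separated molecules at B3LYP-D3(BJ)/def2-SVP in the gas phase. The surroundings matter too, since going from the gas phase to the SMD (solvation model based on density) continuum model of toluene at B3LYP-D3(BJ)/def2-SVP, in electronic energy, raises the barrier, counted from the separated molecules, by 2.9 kcal/mol. In the other medium, going from the gas phase to the SMD (solvation model based on density) continuum model of acetonitrile at B3LYP-D3(BJ)/def2-SVP, in electronic energy, raises the barrier, counted from the separated molecules, by 4.1 kcal/mol. The choice of functional also moves the number: one alternative gives a barrier in free energy (harmonic, 1 M) above the separated molecules at ωB97X-D/def2-TZVP//B3LYP-D3(BJ)/def2-SVP in the gas phase that comes to 25.2 kcal/mol. The overall change is a -72.0 kcal/mol reaction energy in free energy (harmonic, 1 M) between the separate, relaxed molecules of the two sides at ωB97M-V/def2-TZVP//B3LYP-D3(BJ)/def2-SVP in the gas phase. The climb itself is a barrier in free energy (harmonic, 1 M) above the separated molecules at ωB97M-V/def2-TZVP//B3LYP-D3(BJ)/def2-SVP in the gas phase that comes to 22.6 kcal/mol. Concerning that height, the blind forecast of 21.0 kcal/mol for the barrier in free energy (harmonic, 1 M) above the separated molecules at ωB97M-V/def2-TZVP//B3LYP-D3(BJ)/def2-SVP in the gas phase was 1.6 kcal/mol too low, which counts as a hit.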